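Student: How high is the barrier when `[H]/N=C/OC(N)=O` gives up carbon dioxide, and what does the transition state look like?

Tutor: Let us begin with what a forecaster could see, and what not. It had the drawn structures, the list of the bonds that change, and the questions. It had no number from any calculation.

The labelled reaction is `[H]/N=[CH:9]/[O:8][C:4](=O)[NH2:3]>>O=[C:4]=[O:8].[NH-][CH+:9][NH2:3]`. In the reactant N3 is bonded to C4, C4 to O8, and O8 to C9. Between reactant and products N3-C9 forms, N3-C4 breaks and O8-C9 breaks. The reacting atoms N3, C4, O8 and C9 make a ring of four atoms at the transition state.

On the barrier, the forecaster reasoned that the loss of a very stable neutral molecule would help the step. It also reasoned that a four-membered cyclic transition state would be geometrically awkward, and it expected this to keep the barrier up. The forecaster thought that N3-C4 should be stretched beyond its resting length, since the making of carbon dioxide would pull on it. It expected O8-C9 to be stretched further, with the leaving group largely released. The forecaster pictured both breaking bonds and the new bond at about the middle of their change, so the transition state was expected to be central.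

Now to the calculation.

The saddle point and the energies at B97-D3/def2-mSVP are those of the data set of Grambow, Pattanaik and Green: electronic energies with zero-point energy in the gas phase, each side as the set optimised it, the molecules of a side together as one complex. The set checked that the motion of the imaginary mode fits the bonds that change and reports no path followed down from the saddle point. Bond orders (Wiberg, IAO basis) and IAO charges are ours, at B3LYP-D3(BJ)/def2-SVP on the set's geometries, as is any energy named at that level.

We look at geometry before energy. The reactant shows N3-C4 measuring 1.35 Å in the reactant and O8-C9 measuring 1.35 Å. The saddle point shows N3-C9 at 1.83 Å and N3-C4 at 1.53 Å and O8-C9 at 1.77 Å at the transition state, and its mode has a single imaginary frequency of 590i cm-1. The new bond can be set beside the product side, where the calculation gives N3-C9 measuring 1.39 Å in the products' complex.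

The bond orders speak to the two breaking bonds: the bond order of O8-C9 at the transition state, 0.49, is smaller than that of N3-C4, 0.83. The calculation also gives N3-C9 with a bond order of 0.53 at the transition state and C4-O8 with a bond order of 1.29. On how far each has come: N3-C9 has made 45% of its change in bond order, and N3-C4 has made 35% of its change in bond order. For the third bond, O8-C9 has made 56% of its change in bond order. Over the set, on average the three forming and breaking bonds stand at 45% of their change in bond order.

The charges on the migrating nitrogen come out as -0.50 e on N3 in the reactant and -0.41 e on N3 at the transition state.

Then the energies. The calculation gives a 45.8 kcal/mol barrier above the reactant. For the whole step it gives a reaction energy of -11.4 kcal/mol. For the way back it gives a reverse barrier above the products' complex that comes to 57.2 kcal/mol.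

Now the verdicts, item by item. On the nitrogen-carbon bond that breaks: the blind forecast of 1.85 Å for N3-C4 at the transition state came out 0.32 Å too long. On the oxygen-carbon bond that breaks: the forecast of 1.95 Å for O8-C9 came out 0.18 Å too long. On the place of the transition state: the blind forecast that the transition state would be central holds: this is a central transition state. On the height: the blind forecast of 38.0 kcal/mol for the barrier came out 7.8 kcal/mol too low.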